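A: Start from the drawing, `N[C:4](=[CH2:1])/[CH:6]=[C:7](/O)[C:5](O)=[O:2]`. C4 carries the amino group and is double-bonded to the methylene end C1. C6 sits next to C4 and is double-bonded to C7, which bears a hydroxyl group. C5 is the carbon of the acid group, with its own hydroxyl and the carbonyl oxygen O2.

B: And the product?

A: `N[C:4]12[O:2][C:5](O)=[C:7](O)[CH:6]1[CH2:1]2`. C6-C1 forms, which makes a three-membered ring out of C1, C4 and C6. C4-O2 forms, which makes a five-membered ring out of C4, O2, C5, C7 and C6. C4-C1 drops to a single bond, and C5-O2 drops to a single bond. C7-C6 drops to a single bond, while C5-C7 rises to a double bond. The six reacting atoms make up a ring at the transition state.

B: What would one say from the drawings alone?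

A: The forecaster reasoned that the reverse opening of the small ring should be the easy direction. It reasoned that the forward step would therefore have to pay for the small ring and for the lost conjugation. From this it expected a costly climb and a late transition state.

B: And the two new bonds?

A: The forecaster thought that the amino group would make C1 the nucleophilic end and that C6 would be its electrophilic partner. It reasoned that O2 would find an electrophilic C4 only once iminium character had grown there. It therefore expected C6-C1 to change before C4-O2, and it expected a path in two stages over one saddle.

B: Then follow the path. Conventions, please.

A: For the energies, what follows is electronic energy at B3LYP-D3(BJ)/def2-SVP in the gas phase wherever nothing else is named, with each barrier counted from the minimum at the reactant end of the path. For the bonds, the bond orders are of Wiberg's kind, in the IAO basis.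

B: Where do the two contacts stand on the way up?

A: Look at C1 against C6 and O2 against C4: 27% into the stretch of the path in which the bonds change, the electronic energy at B3LYP-D3(BJ)/def2-SVP in the gas phase stands at 53.9 kcal/mol above the minimum at the reactant end of the path; C6-C1 is 2.07 Å long (bond order 0.26), C4-O2 is 2.13 Å long (0.14).

B: How high is the top?

A: The calculation gives a 64.0 kcal/mol barrier in electronic energy above the minimum at the reactant end of the path at B3LYP-D3(BJ)/def2-SVP in the gas phase. Beside it stands a 60.2 kcal/mol barrier in electronic energy above the minimum at the reactant end of the path at ωB97M-V/def2-TZVP//B3LYP-D3(BJ)/def2-SVP in the gas phase.

B: Against the blind figure?

A: On the height: the blind forecast of 45.0 kcal/mol for the barrier in electronic energy above the minimum at the reactant end of the path at B3LYP-D3(BJ)/def2-SVP in the gas phase lies 19.0 kcal/mol under the calculated value.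

B: Where on the path does the saddle lie?

A: In the calculation, the transition state lies at 49% of the stretch of the path in which the bonds change. On its position: the blind forecast that the transition state would be late does not hold: judged by how far the bond changes have come, the transition state is central.

B: Which of the two new bonds has come further there?

A: By the bond orders, at the transition state, C6-C1 is further along than C4-O2.

B: Now the far side. What do the two rings look like on the way to the product?

A: Look again at the same two bonds: 78% into the stretch of the path in which the bonds change, the electronic energy at B3LYP-D3(BJ)/def2-SVP in the gas phase stands at 53.4 kcal/mol above the minimum at the reactant end of the path; C6-C1 is 1.64 Å long (bond order 0.88), C4-O2 is 1.78 Å long (0.61).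

B: Does the path break into parts?

A: On its shape: the blind forecast that the path would run in two stages does not hold: the path has a single stage.

B: And the sequence along the whole path?

A: The calculation marks each bond's midpoint: C6-C1 reaches half of its change at 42% of the stretch of the path in which the bonds change, and C4-O2 reaches half of its change at 58% of that stretch. On the sequence: the blind forecast that C6-C1 would change before C4-O2 along the path has the numbers leaning in its favour: they put C6-C1 ahead, though not by enough on every measure for a firm call.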